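The step as drawn is `COc1cccc([C@:3]2(C)[CH2:8][C:2](=O)[O:7]2)c1>>COc1cccc([C:3](C)=[CH2:8])c1.O=[C:2]=[O:7]`.

The step drawn here, read from left to right, is a loss of carbon dioxide from a beta-lactone ([2+2] cycloreversion to an alkene).

C3 carries four different groups: a methyl group, a benzene ring, the ring oxygen O7 and the methylene carbon C8. The benzene ring has a methoxy group meta to C3, and C3 is the one stereocentre in the lactone. C8 is a plain methylene with two hydrogens and no further substituent, and it links C3 to C2. C2 is the carbonyl carbon of the lactone: it carries the exocyclic carbonyl oxygen, the ring oxygen O7 and C8, and no hydrogen. O7 is bonded to C2 and C3 and to nothing else, so it is the ester oxygen, joined on one side to the carbonyl carbon and on the other to a tertiary carbon. The lactone ring has four atoms, which run C3, C8, C2, O7 around it. The molecule is neutral, and no atom carries a formal charge.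

Two bonds break, and they stand opposite each other in the ring: C8-C2 breaks, and C3-O7 breaks. The other two ring bonds stay, and each rises to a double bond: C8-C3 and O7-C2. No pair of atoms that is unbonded in the lactone is bonded in the products. The new alkene has the methyl group and the benzene ring on C3 and two hydrogens on C8, so the stereocentre is gone. In carbon dioxide, C2 now stands between O7 and its old carbonyl oxygen. The methyl group, the methoxy group and the benzene ring keep all their bonds as drawn.

Counted from the reactant at its lowest located minimum; in this class one molecule passes through the saddle point; all at B3LYP-D3(BJ)/def2-SVP in the gas phase, the geometries and harmonic frequencies too.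

Zero-point energy is what a molecule's vibrations keep at absolute zero; a barrier takes in its change from starting point to saddle point.

30.1 kcal/mol in electronic energy, 28.1 kcal/mol with zero-point energy: a correction of -2.0 kcal/mol.

Over 170 counted reactions of the class: a median of -2.4 kcal/mol, -2.8 kcal/mol to -2.0 kcal/mol for four in five.

What to try on a further reaction of the class: take off 2.4 kcal/mol, allow a margin of 0.4 kcal/mol; at least four cases in five stayed inside that.

Here: 30.1 kcal/mol less 2.4 kcal/mol leaves 27.7 kcal/mol, against 28.1 kcal/mol computed: 0.4 kcal/mol apart, inside the margin.

How often such an estimate holds was counted on some computed cases of the class; for further cases it may hold less often.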